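`[H]/N=[C:9](\[N:4](C)[C:7](=O)O)[CH2:8]C`

Four atoms make up the ring in which the bonds change: N4, C7, C8 and C9. In the reactant `[H]/N=[C:9](\[N:4](C)[C:7](=O)O)[CH2:8]C` three sides of this ring are bonds. C9, the amidine carbon, holds the imine nitrogen with its hydrogen, the methylene carbon C8 of an ethyl group, and N4. N4 carries a methyl group and the carboxyl carbon C7, which bears a carbonyl oxygen and a hydroxyl group. The fourth side, between C8 and C7, is open. The products are `C[CH2:8][C:7](=O)O` and `C[N:4]=[C:9]=N`. In the acid, C8 is bonded to C7, so C8-C7 forms. C8-C9 breaks and N4-C7 breaks, and the ethyl group and the carboxyl group are joined to each other. In the other product N4-C9 rises to a double bond, and C9 stands between two double bonds to nitrogen. The drawn structures leave several things open. How long are the three forming and breaking bonds at the saddle point? Has each of the two breaking bonds come equally far? How high is the barrier of such a four-membered exchange?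

The saddle point and the energies are the RGD1 data set's: electronic energies at B3LYP-D3/TZVP in the gas phase, each side as the set optimised it, each molecule on its own. The set assigned the saddle point to this reaction with a trained classifier and reports no path followed from it at a DFT level. Bond orders (Wiberg, IAO basis) and IAO charges are ours, at B3LYP-D3(BJ)/def2-SVP on the set's geometries.

The optimised saddle point has C8-C7 at 1.95 Å and C8-C9 at 2.22 Å and N4-C7 at 1.50 Å at the transition state. For the two carbon partners of the methylene carbon, C8-C9 at the transition state, 2.22 Å, is longer than C8-C7, 1.95 Å. The bond orders tell how the two breaking bonds compare: the bond order of N4-C7 at the transition state, 0.79, is larger than that of C8-C9, 0.25. As shares of the change between the two sides, C8-C9 has made 74% of its change in bond order at the transition state, and N4-C7 has made 29% of its change in bond order. For the new bond, C8-C7 has made 50% of its change in bond order, and C8-C7 is further along than N4-C7 at the transition state. The side of the ring that is kept appears as N4-C9 with a bond order of 1.47 at the transition state. On the position of the transition state between reactant and products: on average the three forming and breaking bonds stand at 51% of their change in bond order, and the saddle point is central. Next come the energies. The calculation finds an 89.0 kcal/mol barrier above the reactant. The two sides are set apart by a 17.4 kcal/mol reaction energy. The back reaction, in which the acid and the carbodiimide recombine, has a reverse barrier of 71.6 kcal/mol above the separate products.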